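Trust nothing that the drawing does not show, and start from the drawing. The reaction as drawn is `COc1cc[n:6]cc1.C[S+:9](C)[CH3:1]>>COc1cc[n+:6]([CH3:1])cc1.C[S:9]C`. On the left stand two species. The azine `COc1cc[n:6]cc1` is a six-membered ring with one nitrogen among its ring atoms and a methoxy group on one ring carbon. The reacting nitrogen is N6: its two neighbours are ring carbons, it carries no formal charge, and the ring carbon across from it holds the methoxy group. The other species, `C[S+:9](C)[CH3:1]`, has S9 at its centre, with three methyl groups on it and a formal positive charge. One of those methyl groups is C1, the carbon that changes partners; the other two stay on S9. On the right, C1 stands on N6, N6 holds the formal positive charge, and the methoxy group is still in its place on the ring. S9 holds two methyl groups and no formal charge in `C[S:9]C`. Two bonds change: N6-C1 forms, and C1-S9 breaks. Count the charges as a check: one positive charge on each side, carried by S9 on the left and by N6 on the right. The step drawn here, read from left to right, is a bimolecular transfer of an alkyl group from an onium salt to an azine.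

Open are the height of the path and the place of its top. The level is B3LYP-D3(BJ)/ma-def2-SVP (with p functions on hydrogen) in a conductor-like polarizable continuum model of acetonitrile and the energies are given in electronic energy, unless something else is named; a barrier is counted from the complex of the two partners; the geometries were optimised in that medium too. Bond orders are Wiberg bond orders in the IAO basis. The path has a single stage.

Begin with the nitrogen and the carbon it has to reach. How long are N6-C1 and C1-S9 at the opening of the stretch in which they change? 4% into the stretch of the path in which the bonds change, the electronic energy at B3LYP-D3(BJ)/ma-def2-SVP (with p functions on hydrogen) in a conductor-like polarizable continuum model of acetonitrile stands at 6.6 kcal/mol above the complex of the two partners; N6-C1 is 2.46 Å long (bond order 0.06), C1-S9 is 1.88 Å long (0.92).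

Turn to C1, the atom that both bonds share. Where along the path does the transition state lie? The transition state lies at 45% of the stretch of the path in which the bonds change. And what do N6-C1 and C1-S9 measure at that place? 45% into the stretch of the path in which the bonds change, the electronic energy at B3LYP-D3(BJ)/ma-def2-SVP (with p functions on hydrogen) in a conductor-like polarizable continuum model of acetonitrile stands at 18.1 kcal/mol above the complex of the two partners; N6-C1 is 2.09 Å long (bond order 0.37), C1-S9 is 2.29 Å long (0.52). Judged by how far the bond changes have come, the transition state is central.

How high is this transition state? The calculation finds an 18.1 kcal/mol barrier in electronic energy above the complex of the two partners at B3LYP-D3(BJ)/ma-def2-SVP (with p functions on hydrogen) in a conductor-like polarizable continuum model of acetonitrile. Beside it stands a 24.6 kcal/mol barrier in electronic energy above the complex of the two partners at ωB97M-V/def2-TZVP//B3LYP-D3(BJ)/ma-def2-SVP (with p functions on hydrogen) in a conductor-like polarizable continuum model of acetonitrile.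

Now S9, the atom that parts with C1. How much of C1-S9 remains, and how long is N6-C1, at the close of the stretch? 99% into the stretch of the path in which the bonds change, the electronic energy at B3LYP-D3(BJ)/ma-def2-SVP (with p functions on hydrogen) in a conductor-like polarizable continuum model of acetonitrile stands at 7.8 kcal/mol below the complex of the two partners; N6-C1 is 1.56 Å long (bond order 0.89), C1-S9 is 2.80 Å long (0.05). The point at 99% of that stretch is not the path's end: its energy stands 8.2 kcal/mol above the minimum at the product end of the path. The calculation gives a -16.0 kcal/mol reaction energy in electronic energy between the minima at the two ends of the path at B3LYP-D3(BJ)/ma-def2-SVP (with p functions on hydrogen) in a conductor-like polarizable continuum model of acetonitrile.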